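In `COC(OC)[C@@:7]1(C)[CH:3]=[CH:1][CH2:6][S:4]1(=O)=O>>COC(OC)/[C:7](C)=[CH:3]/[CH:1]=[CH2:6].O=[S:4]=O`, the carbon C7 carries a methyl group and a dimethoxymethyl group and is bonded to S4 within the ring. The other carbon bonded to S4 is C6, a methylene group with no substituent. S4 bears two oxygen atoms, and the ring double bond C3-C1 stands between C7 and C6. The ring is five-membered. As drawn, from left to right, this step is a cheletropic loss of sulfur dioxide from a 3-sulfolene to a diene. As drawn, C7-S4 and C6-S4 both break in the same step. C3-C1 drops to a single bond, while C7-C3 and C1-C6 each rise to a double bond.

From these structures, attention would fall on the substituted carbon. The forecaster reasoned that the methyl and dimethoxymethyl groups would stabilise partial radical or cationic character at C7. It mistakenly thought the oxygen atoms of the dimethoxymethyl group could donate to C7 while the bond to S4 lengthened, but a saturated carbon keeps them out of conjugation with C7 and they withdraw inductively instead. The forecaster judged that supposed donation to be limited because it pictured the step as concerted and synchronous, so it expected the barrier to sit somewhat under that of the unsubstituted ring. For the energy of the whole step, the forecaster reasoned that two carbon-sulfur bonds and one carbon-carbon pi bond would be traded for two carbon-carbon pi bonds and free sulfur dioxide. It expected conjugation in the new diene and the opening of the ring to tilt the balance slightly downhill.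

For the energies that come next, unless something else is named, an energy here is an electronic energy at ωB97M-V/def2-TZVP on geometries from B3LYP-D3(BJ)/def2-SVP in the gas phase, and a barrier is counted from the reactant at its lowest located minimum. The calculation finds a 36.0 kcal/mol barrier in electronic energy above the reactant at its lowest located minimum at ωB97M-V/def2-TZVP//B3LYP-D3(BJ)/def2-SVP in the gas phase. The blind forecast of 30.0 kcal/mol for the barrier in electronic energy above the reactant at its lowest located minimum at ωB97M-V/def2-TZVP//B3LYP-D3(BJ)/def2-SVP in the gas phase lies 6.0 kcal/mol under the calculated value.

Other levels can be applied to the same geometries. The barrier in electronic energy above the reactant at its lowest located minimum in the gas phase, always with the saddle point and the minima on both sides as optimised at B3LYP-D3(BJ)/def2-SVP, comes to 22.0 kcal/mol at B3LYP-D3(BJ)/def2-SVP, 33.3 kcal/mol at M06-2X/def2-TZVP, 31.2 kcal/mol at ωB97X-D/6-311+G(d,p), 30.9 kcal/mol at ωB97X-D/def2-SVP and 36.0 kcal/mol at ωB97M-V/def2-TZVP. Each of these entries can also be read as a shift from the level of the geometry. Set against B3LYP-D3(BJ)/def2-SVP, M06-2X/def2-TZVP//B3LYP-D3(BJ)/def2-SVP raises the barrier, counted from the reactant at its lowest located minimum, by 11.3 kcal/mol, both in electronic energy in the gas phase. In the same comparison, set against B3LYP-D3(BJ)/def2-SVP, ωB97X-D/6-311+G(d,p)//B3LYP-D3(BJ)/def2-SVP raises the barrier, counted from the reactant at its lowest located minimum, by 9.2 kcal/mol, both in electronic energy in the gas phase. Likewise, set against B3LYP-D3(BJ)/def2-SVP, ωB97X-D/def2-SVP//B3LYP-D3(BJ)/def2-SVP raises the barrier, counted from the reactant at its lowest located minimum, by 8.9 kcal/mol, both in electronic energy in the gas phase.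

The continuum models come last. Going from the gas phase to a conductor-like polarizable continuum model of acetonitrile at B3LYP-D3(BJ)/def2-SVP, in electronic energy, moves the barrier, counted from the reactant at its lowest located minimum, by 0.4 kcal/mol, which counts as about the same, and going from the gas phase to the SMD (solvation model based on density) continuum model of acetonitrile at B3LYP-D3(BJ)/def2-SVP, in electronic energy, moves the barrier, counted from the reactant at its lowest located minimum, by 0.1 kcal/mol, which counts as about the same. Then, going from the gas phase to a conductor-like polarizable continuum model of toluene at B3LYP-D3(BJ)/def2-SVP, in electronic energy, moves the barrier, counted from the reactant at its lowest located minimum, by 0.3 kcal/mol, which counts as about the same, and going from the gas phase to the SMD (solvation model based on density) continuum model of toluene at B3LYP-D3(BJ)/def2-SVP, in electronic energy, moves the barrier, counted from the reactant at its lowest located minimum, by 0.0 kcal/mol, which counts as about the same.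

The path ends with a reaction energy in electronic energy between the minima at the two ends of the path at ωB97M-V/def2-TZVP//B3LYP-D3(BJ)/def2-SVP in the gas phase that comes to 10.2 kcal/mol. The same minima carry a reaction energy in electronic energy between the minima at the two ends of the path at B3LYP-D3(BJ)/def2-SVP in the gas phase that comes to -0.9 kcal/mol. The two sides have a reaction energy in electronic energy between the separate, relaxed molecules of the two sides at ωB97M-V/def2-TZVP//B3LYP-D3(BJ)/def2-SVP in the gas phase that comes to 17.5 kcal/mol. The blind forecast of -6.0 kcal/mol for the reaction energy in electronic energy between the separate, relaxed molecules of the two sides at ωB97M-V/def2-TZVP//B3LYP-D3(BJ)/def2-SVP in the gas phase lies 23.5 kcal/mol under the calculated value.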